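How much does the barrier of the step `C/[CH:8]=[C:4](/N)[C:5](N)=[CH2:3]>>C[C@H:8]1[CH2:3][C:5](N)=[C:4]1N` differ between two kinds of calculation, and what allowance does a next step of its kind need?

A carbon-carbon bond forms, a carbon-carbon single bond becomes a double bond and two carbon-carbon double bonds become single bonds: this step and the other members of its class, steps that start from one molecule, taken from a public data set and computed anew, share this pattern of bonds. Membership goes by the changing bonds and by which of them share an atom, not by what else the molecule bears; the largest member has 10 non-hydrogen atoms.

C8-C3 is the bond that has to be made, and it links the two ends of the four-carbon chain C8, C4, C5, C3. No bond has to be broken outright: C4-C8 drops to a single bond, C5-C3 drops to a single bond, and C4-C5 rises to a double bond. The reactant is an open-chain diene. C3 is a methylene end with two hydrogens. C8 is the other end of the diene and carries one hydrogen and a methyl group. C4 and C5 are the inner carbons, and each bears an amino group and no hydrogen. The C4-C8 double bond is drawn with the methyl group cis to C5. At the saddle point the reacting atoms form a ring of four atoms. The product is a cyclobutene: its four-membered ring is new, C3 is now a ring methylene, and C8 is now a stereocentre bearing the methyl group and one hydrogen.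

On geometries from B3LYP-D3(BJ)/def2-SVP throughout: electronic energies in the gas phase, with barriers from the minimum at the reactant end of the path. 47.1 kcal/mol at M06-2X/def2-TZVP, 45.5 kcal/mol at ωB97M-V/def2-TZVP: this step's barrier moves by -1.6 kcal/mol between the two. Of its class 388 steps are computed alike: for them that move has a median of -1.5 kcal/mol, and eight of ten lie between -1.9 kcal/mol and -1.1 kcal/mol: this step lies inside that span. Take the barrier at M06-2X/def2-TZVP of a next step computed alike and add the median of its class; the barrier at ωB97M-V/def2-TZVP should lie within 0.4 kcal/mol of that: in the class itself that held for eight of ten or more of the steps. Taken as it is, this step's barrier at M06-2X/def2-TZVP misses the one at ωB97M-V/def2-TZVP by 1.6 kcal/mol; with the median added it reads 45.6 kcal/mol and misses by 0.1 kcal/mol: within the allowance. This step is itself among the 388 steps counted.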